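Start with what is drawn: `C[C:8](=[O:1])[N:9](CC#N)[Si:7](C)(C)C>>C/[C:8]([O:1][Si:7](C)(C)C)=[N:9]\CC#N`. On the left, N9 carries three groups: the carbonyl carbon C8, a cyanomethyl group and Si7 with its three methyl groups. C8 also holds a methyl group and a double bond to O1, so O1 stands two bonds away from N9. On the right, Si7 sits on O1 and N9 keeps the cyanomethyl group. What has to change? Si7-N9 breaks and Si7-O1 forms, while C8-O1 drops to a single bond and N9-C8 rises to a double bond.

The step drawn here, read from left to right, is a 1,3-shift of a silyl group from nitrogen to oxygen.

What would one need to know to guess the barrier? The forecaster reasoned that silicon would tolerate an expanded coordination readily. It thought that the shift would demand no cleavage of a strong bond before the new bond began to form. And which end should lie lower? The forecaster argued that the bond from silicon to oxygen would be stronger than the bond to nitrogen. It reasoned that the reactant would give up its amide stabilization and that the cyano group would destabilize the new carbon-nitrogen double bond. The forecaster concluded that bond strength would prevail and that the product would lie below the reactant.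

What exactly is being counted, before any number is trusted? The level is ωB97M-V/def2-TZVP//B3LYP-D3(BJ)/def2-SVP in the gas phase, the energies are given in electronic energy and a barrier is counted from the reactant at its lowest located minimum, unless something else is named. The climb comes out as a 16.4 kcal/mol barrier at ωB97M-V/def2-TZVP//B3LYP-D3(BJ)/def2-SVP in the gas phase, in electronic energy, above the reactant at its lowest located minimum. The blind forecast of 23.0 kcal/mol for the barrier in electronic energy above the reactant at its lowest located minimum at ωB97M-V/def2-TZVP//B3LYP-D3(BJ)/def2-SVP in the gas phase proved 6.6 kcal/mol too high.

Does the starting point of the count matter? The other zero gives a 16.4 kcal/mol barrier at ωB97M-V/def2-TZVP//B3LYP-D3(BJ)/def2-SVP in the gas phase, in electronic energy, above the minimum at the reactant end of the path.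

And how much hangs on the method? Keeping the structures of the saddle point and of the minima on both sides as B3LYP-D3(BJ)/def2-SVP gave them, the barrier in electronic energy above the reactant at its lowest located minimum in the gas phase is 18.7 kcal/mol at B3LYP-D3(BJ)/def2-SVP, 17.7 kcal/mol at M06-2X/6-31G(d), 18.1 kcal/mol at M06-2X/def2-TZVP and 16.4 kcal/mol at ωB97M-V/def2-TZVP. What does one of these shifts amount to, taken alone? With B3LYP-D3(BJ)/def2-SVP as the reference, M06-2X/def2-TZVP//B3LYP-D3(BJ)/def2-SVP moves the barrier, counted from the reactant at its lowest located minimum, by no more than 0.6 kcal/mol, in electronic energy in the gas phase: the two values count as about the same.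

What of a surrounding medium? Going from the gas phase to a conductor-like polarizable continuum model of toluene at B3LYP-D3(BJ)/def2-SVP, in electronic energy, moves the barrier, counted from the reactant at its lowest located minimum, by 0.5 kcal/mol: the two values count as about the same. Next, going from the gas phase to the SMD (solvation model based on density) continuum model of toluene at B3LYP-D3(BJ)/def2-SVP, in electronic energy, moves the barrier, counted from the reactant at its lowest located minimum, by 0.1 kcal/mol: the two values count as about the same. Finally, going from the gas phase to the SMD (solvation model based on density) continuum model of acetonitrile at B3LYP-D3(BJ)/def2-SVP, in electronic energy, moves the barrier, counted from the reactant at its lowest located minimum, by 0.5 kcal/mol: the two values count as about the same.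

Where does the step lead? It ends at a reaction energy of 1.2 kcal/mol at ωB97M-V/def2-TZVP//B3LYP-D3(BJ)/def2-SVP in the gas phase, in electronic energy, between the reactant and the product, each at its lowest located minimum. The path itself gives a reaction energy of 1.2 kcal/mol at ωB97M-V/def2-TZVP//B3LYP-D3(BJ)/def2-SVP in the gas phase, in electronic energy, between the minima at the two ends of the path. The geometries' own level gives a reaction energy of 3.8 kcal/mol at B3LYP-D3(BJ)/def2-SVP in the gas phase, in electronic energy, between the minima at the two ends of the path. The blind forecast of -3.0 kcal/mol for the reaction energy in electronic energy between the reactant and the product, each at its lowest located minimum at ωB97M-V/def2-TZVP//B3LYP-D3(BJ)/def2-SVP in the gas phase proved 4.2 kcal/mol too low.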